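The methyl member: `C[C:9](=[CH2:4])[CH-:8][N+:1](C)=[CH2:2]>>C[C:9]1=[CH:8][N:1](C)[CH2:2][CH2:4]1`. The tert-butoxy member: `CC(C)(C)O[C:9](=[CH2:4])[CH-:8][N+:1](C)=[CH2:2]>>CC(C)(C)O[C:9]1=[CH:8][N:1](C)[CH2:2][CH2:4]1`.

The pair shown is made of two reactions of a single class: each time, from left to right as drawn, a 1,5-electrocyclisation of a C-vinyl azomethine ylide.

The single change between the two reactions is the group on C9: a methyl group in the methyl member, and in the tert-butoxy member a tert-butoxy group, joined to C9 through its oxygen atom. The left-hand side of each reaction is an open chain running C4, C9, C8, N1, C2. Its two ends are methylene carbons: C4 is double-bonded to C9, and C2 is double-bonded to N1. Between them, C8 bears a formal negative charge and N1 a formal positive charge. The right-hand side of each reaction is a neutral five-membered ring. The two chain ends are joined in it: the C2-C4 bond forms, the one bond that the left-hand side lacks. C8-C9 rises to a double bond, while N1-C2 and C9-C4 each drop to a single bond. No bond breaks, and both formal charges are gone. On the left-hand side, the changed group stands on C9, itself an atom whose bonds change, at one end of the C9-C4 double bond. On the right-hand side, it stands on the same atom, now a ring atom at one end of the C8-C9 double bond, next to C4, which is one end of the new bond.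

Reaction energies are ranked with their signs, the more negative being the lower, and not ranked at 1.0 kcal/mol or less apart; for both members the reaction energy is taken between the reactant and the product, each at its lowest located minimum, right-hand side less left-hand side; in the solvent model no structure is relaxed again: reactants and products stand as optimised in the gas phase; the four reaction energies are electronic energies, computed at B3LYP-D3(BJ)/def2-SVP.

The reaction energies in the gas phase are -39.1 kcal/mol (the methyl member) and -35.6 kcal/mol (the tert-butoxy member): the methyl member is lower in reaction energy by 3.5 kcal/mol.

Taken in a conductor-like polarizable continuum model of toluene, the reaction energy is -37.9 kcal/mol in the methyl member's case and -34.6 kcal/mol in the tert-butoxy member's; the two differ by 3.3 kcal/mol, with the methyl member the lower.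

The tert-butoxy member's reaction energy less the methyl member's equals the energy of an exchange on paper, in which the tert-butoxy member's reaction runs forwards and the methyl member's backwards.

As the medium changes, the methyl member's reaction energy shifts by +1.2 kcal/mol, the tert-butoxy member's by +1.0 kcal/mol; the difference between the two changes by 0.2 kcal/mol, from +3.5 kcal/mol to +3.3 kcal/mol.

Within the class (154 counted pairs from 112 reactions), a reaction energy shifts by 0.8 kcal/mol in the median, a difference by 0.4 kcal/mol (sizes only); eight in ten differences change by 0.7 kcal/mol at most; a lower member is named in the gas phase in 132 pairs; in the conductor-like model of toluene that member stays lower in 125, gives way in none, and the call is too close in 7; this pair is one of the pairs counted for the class.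

If a pair is a new one of this class, take the difference in the conductor-like model of toluene to be its value in the gas phase: within 0.7 kcal/mol of that value eight times out of ten; in 125 of the 132 ranked pairs the lower member stays the same; one reaction energy alone shifts by 0.8 kcal/mol in the median, at least double the 0.4 kcal/mol of a difference; the 0.7 kcal/mol reflects how the differences scatter, not how accurate the continuum model is.

Carried over unchanged, this pair's difference would be off by 0.2 kcal/mol, within the 0.7 kcal/mol allowed; the methyl member stays the lower member, in the gas phase and in the conductor-like model of toluene.

How often such an estimate holds was counted on some computed cases of the class; for further cases it may hold less often.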